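Which bonds have to be made and broken in `O=[C:1]=[CH2:5].c1csc([C:8]#[CH:6])c1>>O=[C:1]1[CH2:5][CH:6]=[C:8]1c1cccs1`, and what is each molecule on the two sides of the arrow?

The step drawn here, read from left to right, is a [2+2] cycloaddition of a ketene with an alkyne to a cyclobutenone.

Two bonds have to be made, C5-C6 and C1-C8. What has to give elsewhere is bond order rather than a whole bond. C5-C1, the double bond of the ketene, drops to a single bond, and C8-C6, the triple bond of the alkyne, drops to a double bond.

The left-hand side holds two separate molecules. The ketene `[CH2:5]=[C:1]=O` is an open chain of three heavy atoms with C1 in the middle. The alkyne `[CH:6]#[C:8]c1cccs1` is a thiophene ring with an ethynyl group on the ring carbon next to sulfur. C5 is the methylene end of the ketene, with its two hydrogens, and C1, the carbonyl carbon, carries the oxygen. C6 is the terminal alkyne carbon, with one hydrogen, and C8 is the inner alkyne carbon, with the thiophene ring on it.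

The right-hand side holds one molecule, `O=[C:1]1[CH2:5][CH:6]=[C:8]1c1cccs1`, built on a four-membered carbon ring. In this ring C1 is the ketone carbon, C5 is the methylene carbon, and C6 and C8 are the two alkene carbons.

In this class two molecules become one; energies, geometries and harmonic frequencies alike come from B3LYP-D3(BJ)/def2-SVP, gas phase; both reaction energies are taken between the separate, relaxed molecules of the two sides, the reactant side's energy being taken off the product side's; each species counts as an ideal gas at 1 atm, 298.15 K.

This step's reaction energy is -43.5 kcal/mol in electronic energy and -26.5 kcal/mol in free energy: a correction of +17.0 kcal/mol.

+13.1 kcal/mol is the entropy term by itself: two freely moving molecules have become one, which trades translation and rotation for vibration; beside the entropy term stands +3.9 kcal/mol of zero-point energy and thermal enthalpy.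

Taking every class together, over 22,021 computed steps in which two molecules become one, none larger than 28 non-hydrogen atoms, the median correction is +18.1 kcal/mol, four in five from +16.1 kcal/mol to +19.7 kcal/mol; so a step of no known class is estimated by its electronic reaction energy plus 18.1 kcal/mol, with 2.0 kcal/mol as the margin. That margin comes from the classes counted, most of them cycloadditions, and does not hold for every class: many steps that join two molecules add only about 15 kcal/mol.

Counting this class alone, 76 steps give a median correction of +15.9 kcal/mol, four in five between +15.0 kcal/mol and +17.3 kcal/mol; this step's own correction lies inside that range.

On a further step of the class the estimate of the reaction energy in free energy is its electronic reaction energy plus 15.9 kcal/mol, give or take 1.4 kcal/mol (how far that range reaches from its median); the two margins come from how far the corrections scatter; the error of the level itself is in neither.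

This step by the coarser rule: -25.4 kcal/mol, against -26.5 kcal/mol from the calculation, a gap of 1.1 kcal/mol, inside that rule's margin of 2.0 kcal/mol.

By the class's rule the estimate is -43.5 kcal/mol plus 15.9 kcal/mol, or -27.6 kcal/mol: a gap of 1.1 kcal/mol to the computed -26.5 kcal/mol, inside that rule's margin of 1.4 kcal/mol; the two estimates are equally close.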